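Groups at the reacting atoms, read off the drawing: `[N-:9]=[N+:2]=[O:8].CC(=O)OCC[C:5]#[CH:1]>>CC(=O)OCC[c:5]1[o:8][n:2][n:9][cH:1]1`. The step drawn here, read from left to right, is a 1,3-dipolar cycloaddition of nitrous oxide to an alkyne.

The alkyne carbon C5 carries a chain of two methylene groups that ends at the oxygen of an acetate ester. The other alkyne carbon, C1, carries a hydrogen. This is a terminal alkyne. Nitrous oxide is an open chain of three atoms with no substituent: N9 at one end with a formal negative charge, N2 in the middle with a formal positive charge, O8 at the other end.

The product is one neutral molecule, an oxadiazole bearing the ester chain on C5, with a five-membered ring running C5, O8, N2, N9, C1 and back to C5. Two bonds are new on the product side: O8-C5 and N9-C1. Each joins an end of the three-atom chain to an alkyne carbon: the oxygen to the carbon with the chain, the end nitrogen to the carbon with the hydrogen. No bond between labelled atoms is gone as drawn: C5-C1, O8-N2 and N2-N9 all stand in the ring. The alkyne's triple bond is gone as a triple bond, and the product side has no formal charges on N9 and N2.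

The two levels differ in how the energy is computed, not in the structures: the geometries are those of B3LYP-D3(BJ)/def2-SVP; by reaction energy is meant the difference between the separate, relaxed molecules of the two sides; electronic energies in the gas phase are used throughout. This step's reaction energy is -42.0 kcal/mol at B3LYP/def2-SVP and -46.7 kcal/mol at B3LYP-D3(BJ)/def2-SVP; the shift is -4.7 kcal/mol. Among the 119 steps counted for this class, the shift has a median of -4.3 kcal/mol, eight of ten from -6.0 kcal/mol to -3.9 kcal/mol; among those counted, this step lies inside that span. Given a further step of the class, the estimate of the reaction energy at B3LYP-D3(BJ)/def2-SVP is the value at B3LYP/def2-SVP less 4.3 kcal/mol; 1.7 kcal/mol is the margin (how far that span reaches from its median); the margin tells how well the one level can stand in for the other in this class, not how accurate either is. For this step the rule yields -42.0 kcal/mol less 4.3 kcal/mol, that is -46.3 kcal/mol, against -46.7 kcal/mol at B3LYP-D3(BJ)/def2-SVP, a gap of 0.4 kcal/mol, inside the margin; the rule aside, 4.7 kcal/mol separates the value at B3LYP/def2-SVP from the value at B3LYP-D3(BJ)/def2-SVP.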